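I start from what the two paths share. The same two molecules go in: the diene `N#C/[CH:9]=[CH:5]/[CH:3]=[CH2:4]` and the alkyne `O=[N+]([O-])[C:8]#[C:6]C(F)(F)F`. I read the labels. The diene runs C9, C5, C3, C4. C9 carries the cyano group, and C4 is a methylene end. In the alkyne, C8 and C6 are joined by the triple bond. C8 carries the nitro group, and C6 carries the trifluoromethyl group. Each diene end takes one alkyne carbon, and a six-membered ring closes. The drawn changes in the old skeleton are shared too. C3-C5 rises to a double bond. C4-C3 drops to a single bond. C5-C9 drops to a single bond. C6-C8 drops to a double bond.

Now the fork. It lies in which diene end meets which alkyne carbon. Here is the meta path: `N#C/[CH:9]=[CH:5]/[CH:3]=[CH2:4].O=[N+]([O-])[C:8]#[C:6]C(F)(F)F>>N#C[C@@H:9]1[CH:5]=[CH:3][CH2:4][C:8]([N+](=O)[O-])=[C:6]1C(F)(F)F`. C4-C8 forms, and C9-C6 forms. The trifluoromethyl group now sits on the ring carbon bonded to C9. Here is the ortho path: `N#C/[CH:9]=[CH:5]/[CH:3]=[CH2:4].O=[N+]([O-])[C:8]#[C:6]C(F)(F)F>>N#C[C@@H:9]1[CH:5]=[CH:3][CH2:4][C:6](C(F)(F)F)=[C:8]1[N+](=O)[O-]`. C4-C6 forms, and C9-C8 forms. The nitro group now sits on the ring carbon bonded to C9.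

Two questions stay open. How far have the new bonds come at each transition state? What barrier does each pairing have?

I take the meta path. At its transition state the reacting atoms form a ring of six atoms. I need a yardstick for the new bonds. By bond order is meant the Wiberg bond order in the IAO basis, at B3LYP-D3(BJ)/def2-SVP. My two bonds here are C4-C8 and C9-C6. C4-C8 has made 27% of its change in bond order at the meta transition state, and C9-C6 has made 19% of its change in bond order. On average the two forming bonds stand at 23% of their change in bond order.

Now the ortho path, again with a ring of six reacting atoms at its transition state. C4-C6 has made 28% of its change in bond order at the ortho transition state, and C9-C8 has made 17% of its change in bond order. On average the two forming bonds stand at 22% of their change in bond order.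

Next, the heights. Unless something else is named, barriers are counted from the separated molecules and given in electronic energy, in the gas phase, at ωB97M-V/def2-TZVP//B3LYP-D3(BJ)/def2-SVP. Each path has its barrier, and I set them side by side: the barrier in electronic energy above the separated molecules at ωB97M-V/def2-TZVP//B3LYP-D3(BJ)/def2-SVP in the gas phase on the ortho path, 12.9 kcal/mol, and that on the meta path, 13.4 kcal/mol, are about the same. I look at the gap. The barrier in electronic energy above the separated molecules at ωB97M-V/def2-TZVP//B3LYP-D3(BJ)/def2-SVP in the gas phase of the meta path and that of the ortho path lie 0.5 kcal/mol apart, which counts as about the same. For the verdict, the ortho path and the meta path lie too close to name a winner.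

What sets the two transition states apart? I go one question at a time. Where do they stand along their paths? The transition state is early in both paths. What about the mean progress of the new bonds? The mean share of their change in bond order that the two forming bonds have made at the ortho transition state, 22%, and that at the meta transition state, 23%, are about the same. Do the two new bonds keep pace with each other? The synchronicity at the ortho transition state, 0.75, is smaller than that at the meta transition state, 0.84.

I move on to the end of each path, the two products. The reaction energy in electronic energy between the separate, relaxed molecules of the two sides at ωB97M-V/def2-TZVP//B3LYP-D3(BJ)/def2-SVP in the gas phase on the ortho path, -77.4 kcal/mol, and that on the meta path, -77.6 kcal/mol, are about the same.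

One look remains, at the barriers from the level that produced the geometries. The barrier in electronic energy above the separated molecules at B3LYP-D3(BJ)/def2-SVP in the gas phase on the ortho path, 7.1 kcal/mol, and that on the meta path, 7.7 kcal/mol, are about the same.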